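The bonds that have to be made and broken carry the atom labels of the drawn reaction, `O=[C:2]1[CH:3]=[C:7](c2ccco2)[C@@H:1]1Cl>>O=[C:2]=[CH:3]/[C:7](c1ccco1)=[CH:1]\Cl`. As drawn, from left to right, this step is an electrocyclic ring opening of a cyclobutenone to a vinylketene. On the left stands one molecule, a ketone built on a four-membered ring that holds one carbon-carbon double bond. On the right stands one open-chain molecule, a ketene whose chain carries a second carbon-carbon double bond. The atoms on the two sides are the same, and the ring of four is gone. C2-C1 breaks. No pair of atoms that is unbonded on the left is bonded on the right, and the remaining changes lie in the bonds of the carbon chain. C2-C3 rises to a double bond. C3-C7 drops to a single bond. C7-C1 rises to a double bond. C2 is the carbonyl carbon of the ketone on the left and the central carbon of the ketene on the right. C7 bears a furyl group, joined through the ring carbon next to the furan oxygen. C1 bears the chlorine. On the left C1 is a stereocentre; on the right it is an alkene carbon and the stereocentre is gone. Across C7-C1 the product is drawn with a defined configuration: the chlorine on C1 and the chain atom C3 on C7 stand on the same side of that double bond, and the furyl group stands on the opposite side. The class is one in which one molecule becomes another; a single level serves throughout, B3LYP-D3(BJ)/def2-SVP in the gas phase, for geometries and harmonic frequencies too; each reaction energy is the difference between the minima at the two ends of the path: what the product side has, less what the reactant side has. This step's reaction energy: -2.5 kcal/mol in electronic energy, -3.6 kcal/mol with zero-point energy; the correction is -1.1 kcal/mol. Every vibration keeps some energy even at absolute zero, its zero-point energy; the number of molecules stays the same, so no free motion is traded for vibration: the correction comes from vibrations that have grown stiffer or softer. Across all classes, over 550 computed steps in which one molecule becomes another (none larger than 23 non-hydrogen atoms), the correction has a median of +0.3 kcal/mol, and four in five lie between -1.0 kcal/mol and +2.1 kcal/mol; for a step whose class is not counted, that gives: the electronic reaction energy as it stands, margin 1.8 kcal/mol. For the 127 steps counted in this class alone the correction has a median of -0.9 kcal/mol and spans -1.3 kcal/mol to -0.5 kcal/mol in four cases of five; this step lies inside that range. To estimate the reaction energy with zero-point energy of a further step of this class, take 0.9 kcal/mol off its electronic reaction energy and allow 0.4 kcal/mol (how far that range reaches from its median); both margins are on the correction between the two kinds of energy, neither on the level's own error. Here the rule by the count of molecules leaves -2.5 kcal/mol as it stands, and the calculation gives -3.6 kcal/mol: a gap of 1.1 kcal/mol, inside that rule's margin of 1.8 kcal/mol. The class's rule on this step: -2.5 kcal/mol less 0.9 kcal/mol gives -3.4 kcal/mol, 0.2 kcal/mol from the computed -3.6 kcal/mol, inside the class's margin of 0.4 kcal/mol; of the two the class's rule lands nearer.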